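Groups at the reacting atoms, read off the drawing `C[C:5](/[CH:4]=[N:8]/c1ccco1)=[N+:3]=[N-:2]>>C[c:5]1[cH:4][n:8](-c2ccco2)[n:2][n:3]1`: C5 bears a methyl group, C4 bears one hydrogen, and N8 bears a furan ring, attached through the ring carbon next to the furan oxygen. The step drawn here, read from left to right, is a ring closure of an alpha-diazoimine to a 1,2,3-triazole. Left side: one molecule whose only ring is the furan. C5 carries the diazo unit, with N3 as its inner nitrogen, formally positive, and N2 as its terminal nitrogen, formally negative. C5 is tied to C4 by a single bond, and C4 to N8 by the imine double bond, which leaves N2 at one end of an open chain and N8 at the other. Right side: one neutral molecule with the same atoms and two rings, the furan plus a new five-membered ring of three nitrogens and two carbons. Both formal charges are gone there. N8-N2 forms, and it is the one new bond, joining the two ends of the chain, so N8 now has a bond to N2 beside those to C4 and the furan carbon. Nothing is gone from the list of bonded pairs: each pair of atoms bonded on the left is still bonded on the right. Written with alternating ring bonds, N8-C4 and C5-N3 each drop to a single bond and C4-C5 rises to a double bond. For both reaction energies the reactant side's energy is taken off the product side's: a difference between the minima at the two ends of the path; the class is one in which one molecule becomes another; everything here is at B3LYP-D3(BJ)/def2-SVP in the gas phase, the geometries and harmonic frequencies too. The electronic reaction energy of this step, -13.9 kcal/mol, becomes -12.0 kcal/mol with zero-point energy: the correction amounts to +1.9 kcal/mol. Every vibration keeps some energy even at absolute zero, its zero-point energy; no molecule is gained or lost here, so the correction reflects stiffer or softer vibrations, not more or fewer of them. Leaving the class aside and counting all 550 computed steps in which one molecule becomes another, none larger than 23 non-hydrogen atoms, the corrections centre on a median of +0.3 kcal/mol, with four in five between -1.0 kcal/mol and +2.1 kcal/mol; a step of an unknown class can go by its electronic reaction energy alone, give or take 1.8 kcal/mol. Set apart as this class, 38 counted steps show a median correction of +2.0 kcal/mol, with +2.0 kcal/mol to +2.2 kcal/mol for four in five; this step's own correction lies under that range. With the class known, add 2.0 kcal/mol to a further step's electronic reaction energy to get the one with zero-point energy, with a margin of 0.2 kcal/mol (how far that range reaches from its median); neither margin says how accurate a reaction energy is at this level: each measures the spread of the correction. On this step the coarser rule adds nothing: -13.9 kcal/mol against -12.0 kcal/mol computed, 1.9 kcal/mol apart, outside the coarser rule's margin of 1.8 kcal/mol. The class's rule on this step: -13.9 kcal/mol plus 2.0 kcal/mol gives -11.9 kcal/mol, 0.1 kcal/mol from the computed -12.0 kcal/mol, inside the class's margin of 0.2 kcal/mol; here the class's rule comes nearer; a step beyond the end of the class's range that lies nearer the median can still lie inside the class's margin, which is that range's longer side.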